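I start with the drawing, `C/[CH:4]=[CH:5]/[CH2:2][O:9]/[CH:8]=[CH:6]\C(N)=O`. C4 carries a methyl group. C6 carries the primary amide group. C2 is a methylene bound to O9, and O9 is bound to C8. So the chain C4, C5, C2, O9, C8, C6 is unbroken, with a double bond at each end.

Now the product, `C[C@H:4]([CH:5]=[CH2:2])[C@@H:6](C(N)=O)[CH:8]=[O:9]`. C6-C4 forms. O9-C2 breaks. C8-O9 rises to a double bond, and an aldehyde appears. C2-C5 rises to a double bond, a vinyl end. C6-C8 drops to a single bond. C5-C4 drops to a single bond. At the saddle point the reacting atoms form a ring of six atoms, a chair.

How high is the barrier? And which number do I mean when I say that? I fix the convention before anything else: barriers are counted from the reactant at its lowest located minimum; unless something else is named they are given in electronic energy, in the gas phase, at ωB97M-V/def2-TZVP//B3LYP-D3(BJ)/def2-SVP.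

With that settled, the saddle point stands as a 26.6 kcal/mol barrier in electronic energy above the reactant at its lowest located minimum at ωB97M-V/def2-TZVP//B3LYP-D3(BJ)/def2-SVP in the gas phase.

Next I walk through the kinds of energy. Adding the vibrational ground level, I get a 25.5 kcal/mol barrier in electronic energy with zero-point energy above the reactant at its lowest located minimum at ωB97M-V/def2-TZVP//B3LYP-D3(BJ)/def2-SVP in the gas phase. The enthalpy of activation is the difference in enthalpy between the saddle point and the reactant, that is, the electronic energy plus zero-point and thermal terms. For this step it comes out as a 24.9 kcal/mol barrier in enthalpy above the reactant at its lowest located minimum at ωB97M-V/def2-TZVP//B3LYP-D3(BJ)/def2-SVP in the gas phase. Then the free energy, which is a 27.7 kcal/mol barrier in free energy (harmonic, 1 atm) above the reactant at its lowest located minimum at ωB97M-V/def2-TZVP//B3LYP-D3(BJ)/def2-SVP in the gas phase. What happens when the low modes are treated differently? The answer is a 26.7 kcal/mol barrier in free energy (low modes after Grimme, 1 atm) above the reactant at its lowest located minimum at ωB97M-V/def2-TZVP//B3LYP-D3(BJ)/def2-SVP in the gas phase. And at the other standard state? There I find a 27.7 kcal/mol barrier in free energy (harmonic, 1 M) above the reactant at its lowest located minimum at ωB97M-V/def2-TZVP//B3LYP-D3(BJ)/def2-SVP in the gas phase.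

Now I keep the geometries and change the level. Side by side, with the saddle point and the minima on both sides kept as optimised at B3LYP-D3(BJ)/def2-SVP, the barrier in electronic energy above the reactant at its lowest located minimum in the gas phase comes to 20.8 kcal/mol at B3LYP-D3(BJ)/def2-SVP, 19.0 kcal/mol at B3LYP-D3(BJ)/6-31G(d), 28.0 kcal/mol at ωB97X-D/def2-SVP, 27.2 kcal/mol at ωB97X-D/def2-TZVP and 26.6 kcal/mol at ωB97M-V/def2-TZVP. Against the geometry's own level, going from B3LYP-D3(BJ)/def2-SVP to B3LYP-D3(BJ)/6-31G(d)//B3LYP-D3(BJ)/def2-SVP, in electronic energy in the gas phase, lowers the barrier, counted from the reactant at its lowest located minimum, by 1.8 kcal/mol. With another functional, going from B3LYP-D3(BJ)/def2-SVP to ωB97X-D/def2-SVP//B3LYP-D3(BJ)/def2-SVP, in electronic energy in the gas phase, raises the barrier, counted from the reactant at its lowest located minimum, by 7.2 kcal/mol. With that functional and the other basis, going from B3LYP-D3(BJ)/def2-SVP to ωB97X-D/def2-TZVP//B3LYP-D3(BJ)/def2-SVP, in electronic energy in the gas phase, raises the barrier, counted from the reactant at its lowest located minimum, by 6.5 kcal/mol.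

The medium comes at the end. For toluene, going from the gas phase to a conductor-like polarizable continuum model of toluene at B3LYP-D3(BJ)/def2-SVP, in electronic energy, moves the barrier, counted from the reactant at its lowest located minimum, by 0.3 kcal/mol, which counts as about the same, and going from the gas phase to the SMD (solvation model based on density) continuum model of toluene at B3LYP-D3(BJ)/def2-SVP, in electronic energy, moves the barrier, counted from the reactant at its lowest located minimum, by 0.8 kcal/mol, which counts as about the same. For acetonitrile, going from the gas phase to a conductor-like polarizable continuum model of acetonitrile at B3LYP-D3(BJ)/def2-SVP, in electronic energy, moves the barrier, counted from the reactant at its lowest located minimum, by 0.7 kcal/mol, which counts as about the same. In the second model of that solvent, going from the gas phase to the SMD (solvation model based on density) continuum model of acetonitrile at B3LYP-D3(BJ)/def2-SVP, in electronic energy, raises the barrier, counted from the reactant at its lowest located minimum, by 1.2 kcal/mol.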